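Notes to self on this step, structures first. In the reactant `N[C:6](=[N:1][CH:9]=O)[NH2:4]`, C6 carries two amino groups, one of them labelled N4, and a double bond to N1. N1 carries the formyl group, whose carbon is C9 and which also holds the carbonyl oxygen. So C6 and C9 both sit on N1, and N4 sits on C6, two bonds away from N1 and three from C9 along the chain.

The whole step as drawn is `N[C:6](=[N:1][CH:9]=O)[NH2:4]>>N[C:6]#[N:1].O=[CH:9][NH2:4]`. On the right stand two molecules. In `N[C:6]#[N:1]`, C6 and N1 make up a cyano group and the second amino group stays on C6. In `O=[CH:9][NH2:4]`, the formyl group sits on N4.

Now the bookkeeping. N4-C9 forms, C9-N1 breaks and C6-N4 breaks, while C6-N1 goes from the double bond drawn to the triple bond drawn. That makes one bond formed and two broken. The other amino group on C6 and the oxygen on C9 stay out of the list. The reacting atoms N4, C9, N1 and C6 form a ring of four atoms at the transition state.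

What would someone guess from this alone? From the structures one would expect N4 to act as an internal nucleophile toward C9. The forecaster reasoned that the attack on C9 and the loosening of C9-N1 would belong together, and that this could happen with N4 still attached to C6. It argued that the cleavage of C6-N4 would be the costly event and would need N4 already committed to C9. On that reading C9-N1 should change ahead of C6-N4, and the path should run in two stages. The forecaster thought that N4 would have to reach C9 at a poor angle in the four-membered ring, and that nothing charged or catalytic would help pay for it. The forecaster judged that the transition state would sit midway, since N4-C9 and C9-N1 should both be partly changed while C6-N4 would still be incomplete.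

Now for the calculation. The level is B3LYP-D3(BJ)/def2-SVP in the gas phase and the energies are given in electronic energy, unless something else is named; a barrier is counted from the minimum at the reactant end of the path. Charges are IAO charges and bond orders are Wiberg bond orders in the IAO basis.

Three things to watch along the path: the distance from N4 to C9, and the bonds C9-N1 and C6-N4. Start with a point on the climb. 25% into the stretch of the path in which the bonds change, the electronic energy at B3LYP-D3(BJ)/def2-SVP in the gas phase stands at 24.4 kcal/mol above the minimum at the reactant end of the path; N4-C9 is 2.32 Å long (bond order 0.04), C9-N1 is 1.43 Å long (1.05), C6-N4 is 1.40 Å long (1.09).

Where does the top of the climb come? The transition state lies at 72% of the stretch of the path in which the bonds change. And what do the same three contacts look like at that saddle? 72% into the stretch of the path in which the bonds change, the electronic energy at B3LYP-D3(BJ)/def2-SVP in the gas phase stands at 77.7 kcal/mol above the minimum at the reactant end of the path; N4-C9 is 1.57 Å long (bond order 0.78), C9-N1 is 2.06 Å long (0.31), C6-N4 is 1.69 Å long (0.59).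

Next, the height. For the climb to this saddle the calculation finds a barrier in electronic energy above the minimum at the reactant end of the path at B3LYP-D3(BJ)/def2-SVP in the gas phase that comes to 77.7 kcal/mol. Right beside it stands a barrier in electronic energy above the minimum at the reactant end of the path at ωB97M-V/def2-TZVP//B3LYP-D3(BJ)/def2-SVP in the gas phase that comes to 74.9 kcal/mol. As for the size of the climb, the blind forecast of 54.0 kcal/mol for the barrier in electronic energy above the minimum at the reactant end of the path at B3LYP-D3(BJ)/def2-SVP in the gas phase lies 23.7 kcal/mol under the calculated value. Turning to where the saddle sits on the path, the blind forecast that the transition state would be central does not hold: judged by how far the bond changes have come, the transition state is late.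

Do the bonds change together or one after the other? The marker to read for each bond is the place where its change is halfway done. C9-N1 reaches half of its change at 57% of the stretch of the path in which the bonds change. N4-C9 reaches half of its change at 62% of that stretch. C6-N4 reaches half of its change at 70% of that stretch. The blind forecast that C9-N1 would change before C6-N4 along the path has the numbers leaning its way: they put C9-N1 ahead, though not by enough on every measure for a firm call. The forecast that the path would run in two stages does not hold: along the path the bonds change in one stage.

Past the saddle, the same three contacts are worth one more look. 76% into the stretch of the path in which the bonds change, the electronic energy at B3LYP-D3(BJ)/def2-SVP in the gas phase stands at 76.5 kcal/mol above the minimum at the reactant end of the path; N4-C9 is 1.54 Å long (bond order 0.83), C9-N1 is 2.12 Å long (0.23), C6-N4 is 1.78 Å long (0.46).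

At 76% of that stretch the path is not yet at its end: the energy there lies 52.7 kcal/mol above the minimum at the product end of the path. The calculation gives a reaction energy of 23.8 kcal/mol in electronic energy between the minima at the two ends of the path at B3LYP-D3(BJ)/def2-SVP in the gas phase.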